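`CC(C)(C)Oc1cccc[c:3]1-[c:8]1[n:9][o:2][c:4](=O)[o:1]1`

Which bonds change in the step below, and what does the calculation give for it and for a further step of its class?

C3, a carbon of a benzene ring, carries the heterocycle through C8, and the ring carbon next to C3 carries a tert-butoxy group, joined through its oxygen: `CC(C)(C)Oc1cccc[c:3]1-[c:8]1[n:9][o:2][c:4](=O)[o:1]1>>CC(C)(C)Oc1cccc[c:3]1[N:9]=[C:8]=[O:1].O=[C:4]=[O:2]`. As drawn, from left to right, this step is a loss of carbon dioxide from a dioxazolone to an isocyanate (the Lossen type).

The other ring neighbour of C3 bears hydrogen. The heterocycle of the reactant has five ring atoms. In it, C8 is bonded to N9 and O1, N9 to O2, and C4 to O2 and O1. C3 is the only substituent on C8, and N9 bears none. C4 is a carbonyl carbon, with an oxygen outside the ring besides O1 and O2.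

The product side holds two molecules. One is the aryl isocyanate, in which N9 stands on C3 and the chain runs on through C8 to O1, which is now a terminal oxygen. The other is carbon dioxide, made up of C4, O2 and the carbonyl oxygen of C4.

C3-N9 forms, and it is the one new bond of the step. C3-C8 breaks, and C3 passes from C8 to N9. N9-O2 and C4-O1 break as well; both are ring bonds, and their loss separates C4 and O2 from the other ring atoms. C8-O1 rises to a double bond, and O2-C4 rises to a double bond.

One set of geometries, optimised at B3LYP-D3(BJ)/def2-SVP, serves both levels; the comparison is of electronic energies in the gas phase; reaction energies are differences between the separate, relaxed molecules of the two sides. The reaction energy of this step is -43.6 kcal/mol at M06-2X/def2-TZVP, -41.9 kcal/mol at ωB97M-V/def2-TZVP; that is a shift of +1.7 kcal/mol. In this class, with 256 steps counted, the median shift is +1.6 kcal/mol and eight of ten fall between +1.4 kcal/mol and +1.9 kcal/mol; this step, one of those counted, lies inside that span. With a further step of this class in hand, the class's rule gives its reaction energy at ωB97M-V/def2-TZVP as the one at M06-2X/def2-TZVP plus 1.6 kcal/mol, allowing 0.3 kcal/mol (how far the span above reaches from its median); what the margin covers is the shift's spread among the counted steps, not the error of either level. For this step the rule yields -43.6 kcal/mol plus 1.6 kcal/mol, that is -42.0 kcal/mol; the value computed at ωB97M-V/def2-TZVP is -41.9 kcal/mol, a gap of 0.1 kcal/mol, inside the margin.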